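Groups at the reacting atoms come first, read straight off the drawing: `O=[C:6]=[CH:3]/[CH:2]=[C:5](/c1ccc(Cl)cc1)[CH:7]=[CH2:8]>>O=[C:6]1[CH2:8][CH:7]=[C:5](c2ccc(Cl)cc2)[CH:2]=[CH:3]1`. As drawn, from left to right, this step is a six-electron ring closure of a dienylketene to a cyclohexa-2,4-dienone.

On the left stands an open chain with a ketene at one end and a vinyl group at the other. The ketene carbon C6 bears no hydrogen. The terminal carbon of the vinyl group is C8, a methylene carbon. The para-chlorophenyl group sits on C5, two bonds from C8 and three from C6. C3, C2 and C7 each carry one hydrogen.

On the right stands one molecule again, a ketone whose ring has six atoms. The new bond is C6-C8, and it closes that ring. No bond breaks in the drawing. C6-C3 drops to a single bond, C3-C2 rises to a double bond, C2-C5 drops to a single bond, C5-C7 rises to a double bond, and C7-C8 drops to a single bond. C6 is the carbonyl carbon of the ketone on the right, and C8 is the ring methylene bonded to it.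

Both reaction energies are taken between the minima at the two ends of the path, the reactant side's energy being taken off the product side's; throughout this class one molecule becomes another; everything here is at B3LYP-D3(BJ)/def2-SVP in the gas phase, the geometries and harmonic frequencies too; free energies are for ideal gases at 298.15 K, each species at 1 atm. This step's reaction energy is -28.2 kcal/mol in electronic energy and -25.3 kcal/mol in free energy: a correction of +2.9 kcal/mol. By itself the entropy term is +1.8 kcal/mol: no molecule is gained or lost, so little free motion is traded for vibration or back; beside the entropy term stands +1.1 kcal/mol of zero-point energy and thermal enthalpy. Class aside, over 550 computed steps in which one molecule becomes another, none larger than 23 non-hydrogen atoms, the median of the corrections is +0.7 kcal/mol and four in five fall between -1.8 kcal/mol and +3.6 kcal/mol; for any such step of a class not counted here: add 0.7 kcal/mol to its electronic reaction energy; margin 2.9 kcal/mol. Within the class, over 67 counted steps, the correction has its median at +2.8 kcal/mol; +2.4 kcal/mol to +3.3 kcal/mol holds four of five; this step's own correction lies inside that range. The finer rule puts the reaction energy in free energy of a further step of the class at its electronic reaction energy plus 2.8 kcal/mol, margin 0.5 kcal/mol, that range's farthest reach from its median; the two margins come from how far the corrections scatter; the error of the level itself is in neither. This step by the coarser rule: -27.5 kcal/mol, against -25.3 kcal/mol from the calculation, a gap of 2.2 kcal/mol, inside that rule's margin of 2.9 kcal/mol. The class's rule on this step: -28.2 kcal/mol plus 2.8 kcal/mol gives -25.4 kcal/mol, 0.1 kcal/mol from the computed -25.3 kcal/mol, inside the class's margin of 0.5 kcal/mol; on this step the class's rule is the closer of the two.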